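`CC(C)/[CH:7]=[S+:2]/[O-:9].C/[CH:4]=[CH:3]/c1ccoc1`

Five atoms make up the ring of reacting atoms at the saddle point of this step: C7, S2 and O9 from one molecule, C4 and C3 from the other. The step as drawn is `CC(C)/[CH:7]=[S+:2]/[O-:9].C/[CH:4]=[CH:3]/c1ccoc1>>CC(C)[C@@H:7]1[S:2][O:9][C@@H:4](C)[C@@H:3]1c1ccoc1`. The step drawn here, read from left to right, is a 1,3-dipolar cycloaddition of a sulfine (a thiocarbonyl oxide) to an alkene.

What do the structures say must change? On the left, C7 carries the isopropyl group and a hydrogen and stands double-bonded to S2. S2 has a formal positive charge, and O9, bonded to S2, has a formal negative one. In `C/[CH:4]=[CH:3]/c1ccoc1`, C3 carries the furan ring, C4 carries the methyl group, and a double bond joins the two. Two bonds form, C7-C3 and O9-C4. C7-S2 drops to a single bond, and C3-C4 drops to a single bond. On the right, S2 and O9 stay bonded, and C7, C3 and C4 carry their groups on the new ring.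

Which arrangement does the saddle point have? It is exo, with the methyl group as the reference group.

At which level was it found? The saddle point and the minima on both sides were optimised at B3LYP-D3(BJ)/def2-SVP, in the gas phase. Every other level here is a single point on those geometries.

What does going from the geometry's own level to each of the others do to the barrier? Unless something else is named, an energy here is an electronic energy at B3LYP-D3(BJ)/def2-SVP in the gas phase, and a barrier is counted from the separated molecules. The names of the levels give an order: one functional after another, one basis set after another. In electronic energy in the gas phase, the change from B3LYP-D3(BJ)/def2-SVP to B3LYP/6-31G(d)//B3LYP-D3(BJ)/def2-SVP raises the barrier, counted from the separated molecules, by 14.2 kcal/mol. Now the name stays that of the geometry's own level, and the basis set alone is another. In electronic energy in the gas phase, the change from B3LYP-D3(BJ)/def2-SVP to B3LYP-D3(BJ)/def2-TZVP//B3LYP-D3(BJ)/def2-SVP raises the barrier, counted from the separated molecules, by 9.6 kcal/mol. The next two levels share one name and differ in the basis set. In electronic energy in the gas phase, the change from B3LYP-D3(BJ)/def2-SVP to M06-2X/6-311+G(d,p)//B3LYP-D3(BJ)/def2-SVP raises the barrier, counted from the separated molecules, by 4.3 kcal/mol. In electronic energy in the gas phase, the change from B3LYP-D3(BJ)/def2-SVP to M06-2X/def2-TZVP//B3LYP-D3(BJ)/def2-SVP raises the barrier, counted from the separated molecules, by 11.3 kcal/mol. One further name closes the series. In electronic energy in the gas phase, the change from B3LYP-D3(BJ)/def2-SVP to ωB97M-V/def2-TZVP//B3LYP-D3(BJ)/def2-SVP raises the barrier, counted from the separated molecules, by 11.1 kcal/mol.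

What, then, are the barriers themselves? With the saddle point and the minima on both sides kept as optimised at B3LYP-D3(BJ)/def2-SVP, the barrier in electronic energy above the separated molecules in the gas phase comes to 5.6 kcal/mol at B3LYP-D3(BJ)/def2-SVP, 19.8 kcal/mol at B3LYP/6-31G(d), 15.2 kcal/mol at B3LYP-D3(BJ)/def2-TZVP, 10.0 kcal/mol at M06-2X/6-311+G(d,p), 16.9 kcal/mol at M06-2X/def2-TZVP and 16.8 kcal/mol at ωB97M-V/def2-TZVP.

Now the reaction energies, level by level, in the same order. The step carries a reaction energy in electronic energy between the separate, relaxed molecules of the two sides at B3LYP-D3(BJ)/def2-SVP in the gas phase that comes to -42.6 kcal/mol. Next comes a reaction energy in electronic energy between the separate, relaxed molecules of the two sides at B3LYP/6-31G(d)//B3LYP-D3(BJ)/def2-SVP in the gas phase that comes to -29.0 kcal/mol, and then a reaction energy in electronic energy between the separate, relaxed molecules of the two sides at B3LYP-D3(BJ)/def2-TZVP//B3LYP-D3(BJ)/def2-SVP in the gas phase that comes to -23.9 kcal/mol. The second name brings a reaction energy in electronic energy between the separate, relaxed molecules of the two sides at M06-2X/6-311+G(d,p)//B3LYP-D3(BJ)/def2-SVP in the gas phase that comes to -46.7 kcal/mol, and then a reaction energy in electronic energy between the separate, relaxed molecules of the two sides at M06-2X/def2-TZVP//B3LYP-D3(BJ)/def2-SVP in the gas phase that comes to -35.0 kcal/mol. The series closes with a reaction energy in electronic energy between the separate, relaxed molecules of the two sides at ωB97M-V/def2-TZVP//B3LYP-D3(BJ)/def2-SVP in the gas phase that comes to -35.0 kcal/mol.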